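The one bond that has to be made in `C[C:2]#[N+:8][N-:7][C:9](c1ccc(Br)cc1)=[O:3]>>C[c:2]1[n:8][n:7][c:9](-c2ccc(Br)cc2)[o:3]1` is C2-O3, which joins the carbon of the triple bond to the oxygen of the carbonyl group. The drawing marks no bond as one that has to break outright; what else changes is the order of bonds along the chain between these two atoms. As drawn, from left to right, this step is a ring closure of an N-acyl nitrile imine to a 1,3,4-oxadiazole. In the reactant `C[C:2]#[N+:8][N-:7][C:9](=[O:3])c1ccc(Br)cc1`, C2 carries the methyl group and is drawn with a triple bond to N8. N8 bears a formal positive charge and is bonded to N7, which bears a formal negative charge. N7 is bonded to C9, and C9 carries both O3, as a carbonyl oxygen, and the bromophenyl group. The chain thus runs from C2 through N8, N7 and C9 to O3, and C2-O3 closes it. The product `C[c:2]1[n:8][n:7][c:9](-c2ccc(Br)cc2)[o:3]1` holds a five-membered ring with two nitrogen atoms and one oxygen atom. In that ring O3 is bonded to both C2 and C9, while N8 and N7 stand side by side on the opposite stretch. The methyl group stays on C2, the bromophenyl group stays on C9, and the formal charges are gone from the drawing. C9-O3 drops to a single bond, N7-C9 rises to a double bond, and C2-N8 is drawn triple in the reactant and as a ring bond in the product.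

Two things stay open: where along the way the energy peaks, and how high the peak stands. For the energies that come next, unless something else is named, an energy here is an electronic energy at B3LYP-D3(BJ)/def2-SVP in the gas phase, and a barrier is counted from the minimum at the reactant end of the path. For the bonds, bond orders are Wiberg bond orders in the IAO basis. The path has a single stage. The bond to look at along the path is C2-O3. 25% into the stretch of the path in which the bonds change, the electronic energy at B3LYP-D3(BJ)/def2-SVP in the gas phase stands at 7.0 kcal/mol above the minimum at the reactant end of the path; C2-O3 is 2.32 Å long (bond order 0.20). Where does the transition state lie? The transition state lies at 26% of the stretch of the path in which the bonds change. How high is the barrier? In the calculation the climb comes out as a barrier in electronic energy above the minimum at the reactant end of the path at B3LYP-D3(BJ)/def2-SVP in the gas phase that comes to 7.1 kcal/mol. Beside it stands a barrier in electronic energy above the minimum at the reactant end of the path at ωB97M-V/def2-TZVP//B3LYP-D3(BJ)/def2-SVP in the gas phase that comes to 5.1 kcal/mol. How far has the bond change come at the transition state? Judged by how far the bond change has come at the transition state, 16% (under 40% early, over 60% late), the transition state is early; the per cent of the stretch says where it lies on the way, which is another measure. The bond to look at again is C2-O3. 50% into the stretch of the path in which the bonds change, the electronic energy at B3LYP-D3(BJ)/def2-SVP in the gas phase stands at 4.8 kcal/mol above the minimum at the reactant end of the path; C2-O3 is 2.04 Å long (bond order 0.42). At 50% of that stretch the path is not yet at its end: the energy there lies 36.2 kcal/mol above the minimum at the product end of the path. For the whole step, the calculation finds a -31.4 kcal/mol reaction energy in electronic energy between the minima at the two ends of the path at B3LYP-D3(BJ)/def2-SVP in the gas phase. B3LYP-D3(BJ)/def2-SVP puts this step's reaction energy too high: on the same geometries ωB97M-V/def2-TZVP gives -39.5 kcal/mol.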